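What sits on the reacting atoms can be read off the drawing: `COc1ccc(C2([S@H+:1][SiH2-:4])CC2)cc1>>COc1ccc(C2([S:1][SiH3:4])CC2)cc1`.

The step drawn here, read from left to right, is a shift of a hydrogen from sulfur to silicon in the Lewis adduct of a silylene with a single thiol molecule, the second half of the insertion into the S-H bond, computed in the gas phase.

What is the reactant? It is one molecule with formal charges on two bonded atoms. S1 bears the positive charge and three bonds: to H1, to Si4 and to a carbon of a three-membered carbon ring. That ring carbon also carries a benzene ring, with a methoxy group at the para position. Si4 bears the negative charge, two hydrogens of its own and its bond to S1.

Which bonds change? Si4-H1 forms and S1-H1 breaks. H1 is the one atom that changes its partner, from S1 to Si4.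

What does the product look like? The product `COc1ccc(C2([S:1][SiH3:4])CC2)cc1` is a neutral molecule. S1 has two bonds, to the ring carbon and to Si4. Si4 bears S1 and three hydrogens, the former H1 among them.

The zero of every barrier is the reactant at its lowest located minimum; the barriers told here are electronic energies, all at B3LYP-D3(BJ)/def2-SVP; no structure was relaxed in a solvent model: each such model acts on the gas-phase geometries as they are. The barrier of this step is 15.9 kcal/mol in the gas phase, 17.9 kcal/mol in a conductor-like polarizable continuum model of toluene; the shift with the change of medium is +2.0 kcal/mol. In the class as counted, 141 steps, the barrier shifts by a median of +2.0 kcal/mol, in eight of ten steps by +1.5 kcal/mol to +2.4 kcal/mol; this step belongs to those counted and lies within that span. Where a further step of this class comes in, add 2.0 kcal/mol to the value in the gas phase, and the result estimates that step's barrier in the conductor-like model of toluene, in most cases within 0.5 kcal/mol (so far does the span reach from its median); such a margin leaves the continuum model's own error aside. For the step at hand, 15.9 kcal/mol plus 2.0 kcal/mol gives 17.9 kcal/mol, the very value computed in the conductor-like model of toluene, to the tenth; the barrier in the gas phase, left as it is, lies 2.0 kcal/mol from the value computed in the conductor-like model of toluene.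

How often such an estimate holds was counted on some computed cases of the class; for further cases it may hold less often.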